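Start with the ring on the left of this reaction: `c1ccc(O[c:10]2[n:2][n:8][cH:1][n:5][n:7]2)cc1.[CH:11]#[CH:6]>>c1ccc(O[C@:10]23[N:2]=[N:8][C@H:1]([N:5]=[N:7]2)[CH:6]=[CH:11]3)cc1`. What sits on the atoms that react? C10 carries the phenoxy group through its oxygen, and its ring neighbours are N2 and N7. Opposite it, C1 carries one hydrogen, with N8 and N5 as its ring neighbours. The partner is the alkyne, with one hydrogen each on C11 and C6.

Which bonds have to form? C10-C11 forms and C1-C6 forms, and these two new bonds tie the alkyne carbons to C10 and C1. In the product as drawn, N2-N8 and N7-N5 stand as double bonds, and C11-C6 is a double bond as well. The step drawn here, read from left to right, is a Diels-Alder reaction of an azine with an alkyne.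

Where do the structures come from? The saddle point and the minima on both sides were optimised at B3LYP-D3(BJ)/def2-SVP, and every other level you meet here is a single point on those geometries. The setting, unless another is named: electronic energy, B3LYP-D3(BJ)/def2-SVP, the gas phase, with a barrier measured from the separated molecules. Two questions are open. Which way does each other level shift the barrier, and by how much? And how high is the barrier at each level?

Begin with the dispersion term. What does it do to the number? At B3LYP-D3(BJ)/def2-SVP, in electronic energy, the D3(BJ) dispersion term lowers the barrier, counted from the separated molecules, by 7.3 kcal/mol.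

Now take the next level, on the same structures. Set against B3LYP-D3(BJ)/def2-SVP, M06-2X/6-311+G(d,p)//B3LYP-D3(BJ)/def2-SVP raises the barrier, counted from the separated molecules, by 2.4 kcal/mol; both barriers are in electronic energy in the gas phase. Then comes the same method with another basis set. Set against B3LYP-D3(BJ)/def2-SVP, M06-2X/6-31G(d)//B3LYP-D3(BJ)/def2-SVP moves the barrier, counted from the separated molecules, by 0.1 kcal/mol: the two values count as about the same; both barriers are in electronic energy in the gas phase. And the remaining level? Set against B3LYP-D3(BJ)/def2-SVP, PBE0-D3(BJ)/def2-TZVP//B3LYP-D3(BJ)/def2-SVP moves the barrier, counted from the separated molecules, by 0.8 kcal/mol: the two values count as about the same; both barriers are in electronic energy in the gas phase.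

So you have the shifts; what about the barriers themselves, level by level? The barrier in electronic energy above the separated molecules in the gas phase, always with the saddle point and the minima on both sides as optimised at B3LYP-D3(BJ)/def2-SVP, comes to 14.3 kcal/mol at B3LYP-D3(BJ)/def2-SVP, 21.6 kcal/mol at B3LYP/def2-SVP, 16.7 kcal/mol at M06-2X/6-311+G(d,p), 14.4 kcal/mol at M06-2X/6-31G(d) and 13.5 kcal/mol at PBE0-D3(BJ)/def2-TZVP.

Now the reaction energies, in the same order of levels. You start with a -39.6 kcal/mol reaction energy in electronic energy between the separate, relaxed molecules of the two sides at B3LYP-D3(BJ)/def2-SVP in the gas phase. Next come a -32.8 kcal/mol reaction energy in electronic energy between the separate, relaxed molecules of the two sides at B3LYP/def2-SVP//B3LYP-D3(BJ)/def2-SVP in the gas phase and a -38.5 kcal/mol reaction energy in electronic energy between the separate, relaxed molecules of the two sides at M06-2X/6-311+G(d,p)//B3LYP-D3(BJ)/def2-SVP in the gas phase. The series closes with a -43.6 kcal/mol reaction energy in electronic energy between the separate, relaxed molecules of the two sides at M06-2X/6-31G(d)//B3LYP-D3(BJ)/def2-SVP in the gas phase and a -44.6 kcal/mol reaction energy in electronic energy between the separate, relaxed molecules of the two sides at PBE0-D3(BJ)/def2-TZVP//B3LYP-D3(BJ)/def2-SVP in the gas phase.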